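`C/[CH:6]=[CH:4]/[CH:1]=[CH2:7].C/[N:5]=[CH:2]/C1OCCO1`

As drawn, both reactions join the same diene, `[CH2:7]=[CH:1]/[CH:4]=[CH:6]/C`, to an imine that carries a methyl group on N5. In both members C6 bears a methyl group and C7 is a methylene end. One imine is `C/[N:5]=[CH:2]/C1OCCO1`, with a 1,3-dioxolan-2-yl group on C2; the other is `CCC/C=N/C`, with a propyl group on that atom. The labelled reaction of the 1,3-dioxolan-2-yl member is `C/[CH:6]=[CH:4]/[CH:1]=[CH2:7].C/[N:5]=[CH:2]/C1OCCO1>>C[C@H:6]1[CH:4]=[CH:1][CH2:7][C@H:2](C2OCCO2)[N:5]1C`. C7-C2 forms at C2, so the change stands directly on a reacting atom. C6-N5 forms at the other end of the imine. C1-C4 rises to a double bond, while C7-C1, C4-C6 and C2-N5 each drop to a single bond. The ring carbon of the 1,3-dioxolan-2-yl group is bonded to C2 and carries two oxygens, whereas the propyl group begins with a plain methylene.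

The forecaster reasoned that the diene would push electron density into the imine. It reasoned that anything pulling density away from C2 should make the imine a better acceptor and lower the barrier. The forecaster expected the two oxygens to withdraw electrons and lower the energy of the imine's empty orbital. The forecaster expected the propyl chain to donate weakly. The forecaster concluded that the 1,3-dioxolan-2-yl member would have the lower barrier, and it guessed a size for the gap.

Unless something else is named, an energy here is an electronic energy at ωB97M-V/def2-TZVP on geometries from B3LYP-D3(BJ)/def2-SVP in the gas phase and a barrier is counted from the separated molecules. The blind forecast that the 1,3-dioxolan-2-yl member would have the lower barrier holds: the barrier in electronic energy above the separated molecules at ωB97M-V/def2-TZVP//B3LYP-D3(BJ)/def2-SVP in the gas phase for the 1,3-dioxolan-2-yl member, 19.7 kcal/mol, is lower than that for the propyl member, 23.2 kcal/mol. As for the size of that gap, the blind forecast of 2.5 kcal/mol for the gap by which the 1,3-dioxolan-2-yl member would lie below the other, both barriers taken in electronic energy above the separated molecules at ωB97M-V/def2-TZVP//B3LYP-D3(BJ)/def2-SVP in the gas phase, came out 1.0 kcal/mol too small, which counts as a hit. In the calculation, the barrier in electronic energy above the separated molecules at ωB97M-V/def2-TZVP//B3LYP-D3(BJ)/def2-SVP in the gas phase of the propyl member lies 3.5 kcal/mol above that of the 1,3-dioxolan-2-yl member.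

Now the transition states, where the reacting atoms form a ring of six atoms, exo in both members. The change stands on C2, and the bond to ask about next is C7-C2. C7-C2 at the transition state of the 1,3-dioxolan-2-yl member, 2.22 Å, is shorter than that bond at the transition state of the propyl member, 2.30 Å. The other forming bond is C6-N5, at the nitrogen end of the imine. C6-N5 at the transition state of the 1,3-dioxolan-2-yl member, 2.09 Å, is longer than that bond at the transition state of the propyl member, 1.99 Å.

The bond orders are of Wiberg's kind, in the IAO basis, at B3LYP-D3(BJ)/def2-SVP. The mean share of their change in bond order that the two forming bonds have made at the transition state of the 1,3-dioxolan-2-yl member, 38%, and that at the transition state of the propyl member, 40%, are about the same. On how evenly the two bonds change, the synchronicity at the transition state of the 1,3-dioxolan-2-yl member, 0.98, is larger than that at the transition state of the propyl member, 0.86. At the transition state of the 1,3-dioxolan-2-yl member, C6-N5 and C7-C2 are about equally far along. The transition state of the 1,3-dioxolan-2-yl member is early, while the transition state of the propyl member is central.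

The step ends at `C[C@H:6]1[CH:4]=[CH:1][CH2:7][C@H:2](C2OCCO2)[N:5]1C` and `CCC[C@H:2]1[CH2:7][CH:1]=[CH:4][C@H:6](C)[N:5]1C`, each a six-membered ring that holds N5. For these two ends, the reaction energy in electronic energy between the separate, relaxed molecules of the two sides at ωB97M-V/def2-TZVP//B3LYP-D3(BJ)/def2-SVP in the gas phase for the 1,3-dioxolan-2-yl member, -34.2 kcal/mol, is lower than that for the propyl member, -31.6 kcal/mol.

Does the C6-N5 distance at the transition state go along with the barrier in this pair?

In this pair the lower barrier in electronic energy above the separated molecules at ωB97M-V/def2-TZVP//B3LYP-D3(BJ)/def2-SVP in the gas phase goes with the longer C6-N5 distance at the transition state.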